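`[Pd+:1]([c:3]1c(C#N)c2c(N)ncnc2n1COCC)(<-[OH:6][B-:2]([c:5]1ccc(cc1)F)(O)O)<-[P:4](C(C)(C)C)(c1ccccc1-c1ccccc1)C(C)(C)C`

Two aryl groups come first, and I place each one. The fused bicycle, a pyrrole ring joined to a pyrimidine ring, carries a cyano group, an amino group and an ethoxymethyl group on the ring nitrogen, and it sits on Pd1 through C3. The para-fluorophenyl ring sits on B2 through C5. Here is the step.

`[Pd+:1]([c:3]1c(C#N)c2c(N)ncnc2n1COCC)(<-[OH:6][B-:2]([c:5]1ccc(cc1)F)(O)O)<-[P:4](C(C)(C)C)(c1ccccc1-c1ccccc1)C(C)(C)C>>[Pd:1](<-[OH:6][B:2](O)O)([c:5]1ccc(F)cc1)([c:3]1n(COCC)c2c(c(N)ncn2)c1C#N)<-[P:4](C(C)(C)C)(C(C)(C)C)c1ccccc1-c1ccccc1`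

What happens here is a transmetalation from boron to palladium. Boron B2 holds C5, O6 and two hydroxy groups, and O6 also sits on Pd1. The neural network potential OrbMol v2 supplied both geometries and energies. I trace the ring of four atoms: Pd1, O6, B2, C5. At the start C5 is bound to B2 and already reaches the fourth site on Pd1. The phosphine is biphenylyl di-tert-butylphosphine, bound through P4. A forecast came from the drawing alone.

The forecaster saw a cationic palladium centre held to a negative boronate through O6, with C5 already leaning into the site opposite P4, and judged the ring of Pd1, O6, B2 and C5 largely preorganised. Little reorganisation seemed needed, and the fluoroaryl group looked like a fairly good migrating group, its para fluorine barely drawing density from C5, while the electron-poor cyano heteroaryl on C3 made Pd1 more electrophilic. Against this, the forecaster weighed the cost of setting a strong carbon donor opposite P4, and settled on a modest barrier. The overall change looked downhill, as the charge separation between Pd1 and B2 cancelled and a strained boron-carbon bond gave way to a palladium-aryl bond. Yet the boric acid stayed only weakly held through O6, opposite the strong donor on C3, with two aryl groups side by side, and the forecaster allowed only moderate exothermicity. The saddle point was pictured as early to central, with Pd1-C5 only slightly longer than a finished bond and C5-B2 stretched.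

This is one step of the cycle, from a complex taken as formed. I turn to the energies. Barriers start from the starting minimum, in gas-phase electronic energy, except where stated. The step has a 5.7 kcal/mol barrier in electronic energy. The barrier belongs to a single starting conformer. The guess for the barrier in electronic energy, 9.5 kcal/mol, was 3.8 kcal/mol too high. The calculation also gives a free energy barrier of 5.1 kcal/mol at 298 K (Grimme's treatment of low modes). I note a return barrier of 15.6 kcal/mol in electronic energy as well. The step ends 9.9 kcal/mol below its start in electronic energy. The guess for end minus start in electronic energy, -12.0 kcal/mol, ended up 2.1 kcal/mol too low. In free energy at 298 K, the end minus the start is -11.2 kcal/mol. The potential was trained to match ωB97M-V in def2-TZVPD.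

Now the bonds, and C5 is the atom I follow. The bond Pd1-C5 is completed, and C5-B2 is lost. Pd1-C5 is 2.33 Å at the outset, 2.14 Å at the top and 2.02 Å at the finish. For the forming bond at the transition state the guess was 2.19 Å, 0.05 Å too long. At the outset C5-B2 is 1.66 Å, at the top 1.94 Å. The guess of 1.85 Å for the breaking bond at the saddle point ended up 0.09 Å too short. Then I read the ring of four atoms. B2-O6 reads 1.50 Å at the top, against 1.57 Å at the outset and 1.41 Å at the finish. The angle C5-Pd1-O6 reads 76° at the top, against 68° at the outset and 88° at the finish. At the outset the total of the angles between the oxygens at B2 is 329°, at the top 342°, at the finish 360°. Last, I read the other two groups on Pd1. Pd1-C3 passes from 1.98 Å through 1.98 Å at the top to 1.97 Å. Pd1-P4 moves from 2.33 Å through 2.38 Å at the top to 2.47 Å. At the top C5 stands opposite P4, and O6 opposite C3.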